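This case turns on what can be read from a drawing alone. The forecaster had the structures, the bonds that change, the level and the medium, and it had no number from the calculation. The step as drawn is `NC(=O)[CH2:8][CH2:9][O:5][CH:4]=[O:6]>>NC(=O)[CH:8]=[CH2:9].[O:5]=[CH:4][OH:6]`. As drawn, from left to right, this step is an ester pyrolysis (syn elimination of an acid from a carboxylic or carbonic ester).

Read from the left, the reactant carries an amide group on C8. C8 also bears H8 and is bonded to C9. C9 is bonded to the ester oxygen O5, and O5 is bonded to the formyl carbon C4, whose carbonyl oxygen is O6. On the right stand two molecules: `[CH2:9]=[CH:8]C(N)=O`, with a double bond between C8 and C9, and `[O:5]=[CH:4][OH:6]`, which carries the former H8 on O6. One bond forms, H8-O6. Two bonds break, H8-C8 and C9-O5. C8-C9 rises to a double bond, O5-C4 rises to a double bond, and C4-O6 drops to a single bond. The atoms H8, C8, C9, O5, C4 and O6 make up a ring of six atoms at the transition state. The drawing leaves open how high the barrier stands, how long the breaking bonds are at the saddle point, and where on the path that point lies.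

The forecaster reasoned that the six atoms must reorganise with considerable charge separation. It thought the amide group should make H8 more acidic. The forecaster expected conjugation with the amide carbonyl to stabilise the forming double bond. It judged that the barrier should therefore lie somewhat below that of a plain alkyl formate. For the saddle point, the forecaster pictured C9-O5 strongly lengthened. It pictured H8 between C8 and O6, slightly closer to carbon. The forecaster concluded that these two features should make the transition state central rather than early or late.

With these expectations stated, the energies come in. The level is ωB97M-V/def2-TZVP//B3LYP-D3(BJ)/def2-SVP in the gas phase and the energies are given in free energy (low modes after Grimme, 1 M), unless something else is named; a barrier is counted from the minimum at the reactant end of the path. The path has a single stage. For the overall change the calculation has a 3.4 kcal/mol reaction energy in free energy (low modes after Grimme, 1 M) between the minima at the two ends of the path at ωB97M-V/def2-TZVP//B3LYP-D3(BJ)/def2-SVP in the gas phase. The climb comes out as a barrier of 41.7 kcal/mol in free energy (low modes after Grimme, 1 M) above the minimum at the reactant end of the path at ωB97M-V/def2-TZVP//B3LYP-D3(BJ)/def2-SVP in the gas phase. The blind forecast of 40.0 kcal/mol for the barrier in free energy (low modes after Grimme, 1 M) above the minimum at the reactant end of the path at ωB97M-V/def2-TZVP//B3LYP-D3(BJ)/def2-SVP in the gas phase lies 1.7 kcal/mol under the calculated value and counts as a hit.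

The geometry of the saddle point comes next. It is s-cis: the oxygen of the non-reacting carbonyl group on C8 stands on the same side of its bond to C8 as the forming double bond C8-C9. The first length to look at belongs to the carbon that gives up the moving hydrogen. The optimised structures have H8-C8 measuring 1.10 Å at the reactant end of the path and H8-C8 measuring 1.42 Å at the transition state. The forecast of 1.38 Å for H8-C8 is 0.04 Å shorter than the calculated value and counts as a hit.

The carbon-oxygen bond on the other side of the ring is the second length to look at. Here the computed geometries show C9-O5 measuring 1.44 Å at the reactant end of the path and C9-O5 measuring 1.86 Å at the transition state. The forecast of 2.05 Å for C9-O5 is 0.19 Å longer than the calculated value. For the new partner of the moving hydrogen, the path has H8-O6 measuring 1.21 Å and H8-O6 measuring 1.00 Å at the product end of the path. At the transition state H8 is thus closer to O6 than to C8, so the guess that it would lie slightly closer to carbon does not hold.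

Lengths are one measure of a saddle point, and bond orders are another. By bond order is meant the Wiberg bond order in the IAO basis, by charge the IAO charge, at B3LYP-D3(BJ)/def2-SVP. The three bonds that form or break show a bond order of 0.45 for H8-O6 at the transition state, a bond order of 0.37 for H8-C8 and a bond order of 0.47 for C9-O5. The bond order of C9-O5 at the transition state, 0.47, is larger than that of H8-C8, 0.37. Around the rest of the ring, the same point has a bond order of 1.29 for C8-C9 at the transition state, a bond order of 1.49 for O5-C4 and a bond order of 1.43 for C4-O6.

These values can also be set against the change from one end of the path to the other. H8-O6 has covered 63% of the way to its product bond order, H8-C8 has covered 60% of the way to its product bond order, and C9-O5 has covered 49% of the way to its product bond order. On average the three forming and breaking bonds stand at 57% of their change in bond order. One further figure for the three bonds is a synchronicity of 0.93 at the transition state. Where, then, does the saddle point stand on the path? The blind forecast that the transition state would be central holds: this is a central transition state.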